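`CC(=O)[C@@:7]1(C)[CH:3]=[CH:6][CH2:4]1`

Start at C7, the ring carbon that carries an acetyl group and a methyl group in this reaction: `CC(=O)[C@@:7]1(C)[CH:3]=[CH:6][CH2:4]1>>CC(=O)/[C:7](C)=[CH:3]\[CH:6]=[CH2:4]`. The step drawn here, read from left to right, is an electrocyclic ring opening of a cyclobutene. The reactant is a four-membered carbon ring. C7 holds no hydrogen: its four bonds go to the acetyl carbon, the methyl carbon, C3 and C4, and it is a stereocentre as drawn. C3 and C6 are the two alkene carbons of the ring, joined by a double bond, and each bears one hydrogen. C3 stands next to C7 on one side of the ring, and C6 stands next to C4 on the other. C4 is a methylene carbon with two hydrogens and no other substituent, and it closes the ring back to C7. The acetyl group sits directly on a reacting atom, with its carbonyl carbon one bond from C7 and its oxygen two bonds away. Neither the acetyl group nor the methyl group changes any of its own bonds in this step. Four atoms take part, C7, C3, C6 and C4, and four bonds among them change. C7-C4, the single bond between the quaternary carbon and the methylene carbon, breaks. C7-C3 rises to a double bond. C6-C4 rises to a double bond. C3-C6 drops to a single bond. The product `[CH2:4]=[CH:6]/[CH:3]=[C:7](/C)C(C)=O` has no ring. C7 now bears the acetyl group, the methyl group and its double bond to C3, and the stereocentre is gone; C4 is a methylene end on C6. As drawn, the acetyl group and C6 stand on the same side of the C7-C3 double bond, with the methyl group on the other. On geometries from B3LYP-D3(BJ)/def2-SVP throughout: electronic energies in the gas phase, with barriers from the reactant at its lowest located minimum. 30.8 kcal/mol at M06-2X/def2-TZVP, 31.1 kcal/mol at ωB97M-V/def2-TZVP: this step's barrier moves by +0.3 kcal/mol between the two. Among the 208 steps of its class computed alike the median move is +0.3 kcal/mol; between 0.0 kcal/mol and +0.9 kcal/mol lie eight of ten: this step lies inside that span. The class's median move, +0.3 kcal/mol, is small: what counts on a next step of this class computed alike is the allowance: the barrier at M06-2X/def2-TZVP with the median added came within 0.6 kcal/mol of the barrier at ωB97M-V/def2-TZVP in eight of ten or more of these steps. For this step too the sum came within the allowance: 31.1 kcal/mol, 0.0 kcal/mol from its barrier at ωB97M-V/def2-TZVP.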